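Which bonds change in the step `FC(F)(F)c1cccc(/[C:1]([CH3:5])=[CH:7]/[CH:4]=[O:8])c1>>FC(F)(F)c1cccc([C:1](=[CH2:5])/[CH:7]=[CH:4]\[OH:8])c1`, and what stands at each of its reacting atoms? H5-O8 has to form and H5-C5 has to break. The step drawn here, read from left to right, is a [1,5] sigmatropic shift of hydrogen from a methyl group, cis to the carbonyl group, to the oxygen of an enone or enal, giving a dienol. The reactant is an enal: the aldehyde carbon C4, which bears one hydrogen and a double bond to O8, is joined by a single bond to C7, and C7, which bears one hydrogen, is joined by a double bond to C1. C1 bears the methyl carbon C5 and a benzene ring, and that ring carries a trifluoromethyl group meta to C1. C5 holds three hydrogens, H5 among them, and O8 holds none. The atoms C5, C1, C7, C4 and O8 form an unbranched chain of five, and H5 passes from one end of it to the other. C5 is left with two hydrogens, a methylene end in the product. C5-C1 rises to a double bond, C1-C7 drops to a single bond, C7-C4 rises to a double bond, and C4-O8 drops to a single bond. O8 and H5 make up a hydroxyl group on C4, and in the product as drawn O8 and C1 stand cis across C7-C4. Nothing was optimised in a solvent model: the gas-phase geometries are kept, and the energy in such a model is computed on them as they are; every barrier here is an electronic energy at B3LYP-D3(BJ)/def2-SVP; every barrier is taken from the reactant at its lowest located minimum. For this step a barrier of 26.2 kcal/mol in the gas phase stands beside one of 27.4 kcal/mol in a conductor-like polarizable continuum model of acetonitrile: a change of +1.2 kcal/mol. In the class as counted, 169 steps, a median shift of +1.1 kcal/mol is found, and a span of +0.7 kcal/mol to +1.5 kcal/mol for eight of ten; this step is one of the counted; it lies within that span. As for a further step of this class, the barrier in the conductor-like model of acetonitrile is estimated as the one in the gas phase plus 1.1 kcal/mol; the margin that goes with the estimate is 0.4 kcal/mol, the span's greatest distance from the median; the margin tells how well the one medium's barrier can stand in for the other's, nothing on the continuum model's accuracy. Taking this step as the case, 26.2 kcal/mol plus 1.1 kcal/mol is 27.3 kcal/mol; the barrier computed in the conductor-like model of acetonitrile is 27.4 kcal/mol, so that 0.1 kcal/mol lies between the two, inside the margin; with nothing added the gap would be 1.2 kcal/mol.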